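Trifluoromethyl member: `C/[N:6]=[CH:9]/[CH:4]=[C:5](/C(F)(F)F)[O:3][SiH:1](C)C>>C[N:6](/[CH:9]=[CH:4]\[C:5](C(F)(F)F)=[O:3])[SiH:1](C)C`. Ethyl member: `CC/[C:5](=[CH:4]/[CH:9]=[N:6]/C)[O:3][SiH:1](C)C>>CC[C:5](/[CH:4]=[CH:9]\[N:6](C)[SiH:1](C)C)=[O:3]`. The two reactions drawn here belong to one class: read from left to right, each is a 1,5-shift of a silyl group from oxygen to nitrogen.

Single change between the two: the group on C5, trifluoromethyl in the trifluoromethyl member and ethyl in the ethyl member. All the other atoms are the same, and the labels carry over one to one. Each reactant is an open chain running N6, C9, C4, C5. N6 bears a methyl group and is double-bonded to C9, C9 is single-bonded to C4, and C4 is double-bonded to C5. C5 also bears O3, and O3 bears Si1, a silicon with two methyl groups and one hydrogen.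

Same bond changes in both reactions. The N6-Si1 bond forms and the O3-Si1 bond breaks. In the drawing, C5-O3 rises to a double bond, C4-C5 drops to a single bond, C9-C4 rises to a double bond, and N6-C9 drops to a single bond.

Where the varied group sits: C5 is in neither the bond that forms nor the bond that breaks, but it is bonded to O3, so the group stands next to an atom that loses a bond.

Products: open chains again, with Si1 on N6, which keeps its methyl group. C5 is now a ketone carbon with O3 as its oxygen, giving a trifluoromethyl ketone and an ethyl ketone, each linked through the C9-C4 double bond to N6.

One set of geometries, from the gas phase, serves both media; no lower barrier is named where the two lie within 1.0 kcal/mol; the barriers are given in electronic energy, all of them at B3LYP-D3(BJ)/def2-SVP; the two barriers have the same kind of zero: the reactant at its lowest located minimum. In the gas phase, the trifluoromethyl member has a barrier of 4.6 kcal/mol and the ethyl member one of 2.8 kcal/mol: the ethyl member has the lower barrier, by 1.8 kcal/mol. The trifluoromethyl member comes to a barrier of 3.4 kcal/mol in a conductor-like polarizable continuum model of acetonitrile, the ethyl member to one of 1.4 kcal/mol, a gap of 2.0 kcal/mol with the ethyl member as the lower. The change from the gas phase to the conductor-like model of acetonitrile moves the trifluoromethyl member's barrier by -1.2 kcal/mol and the ethyl member's by -1.4 kcal/mol; the ethyl member's barrier less the trifluoromethyl member's makes a gap of -1.8 kcal/mol before the change and of -2.0 kcal/mol after, a move of 0.2 kcal/mol. Over 64 counted pairs, made of 57 reactions of this class, the sizes of the moves have these medians: 1.1 kcal/mol for a barrier, 1.6 kcal/mol for a gap; for eight of ten gaps the move is 2.4 kcal/mol or less; of the 38 pairs whose gap is called in the gas phase, the order in the conductor-like model of acetonitrile is the same in 30, the reverse in none and too close to call in 8; this pair is one of those counted. For a further pair of this class, what the gap is in the gas phase serves as the estimate in the conductor-like model of acetonitrile, and eight of ten stay within 2.4 kcal/mol of that; a single barrier moves no further here than a gap: 1.1 kcal/mol in the median against 1.6 kcal/mol; none of these numbers says how accurate the continuum model is. This pair's own move of the gap, 0.2 kcal/mol, lies within the 2.4 kcal/mol that covers eight cases of ten; and the order stands: the lower barrier is the ethyl member's in the gas phase and in the conductor-like model of acetonitrile.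

How often such an estimate holds was counted on some computed cases of the class; for further cases it may hold less often.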